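Start with what hangs on the ring in `C[c:5]1[n:6][n:3][n:8](-c2ccncc2)[n:1]1>>C[C:5]#[N+:1][N-:8]c1ccncc1.[N:6]#[N:3]`: a methyl group on C5, and on N8 a pyridyl group, joined through the ring carbon across from the pyridine nitrogen. As drawn, from left to right, this step is a loss of dinitrogen from a 2,5-disubstituted tetrazole to a nitrile imine.

The five-membered ring on the left holds one carbon and four nitrogens. C5 has two ring neighbours, N1 and N6. N8 also has two ring neighbours, N1 and N3. N1 stands between C5 and N8 and carries no substituent. N3 and N6 are bonded to each other, and neither of them carries a substituent. The second ring, the pyridine, has six atoms, one of them nitrogen, and it is drawn the same on both sides of the arrow. The bond from C5 to the methyl group and the bond from N8 to the pyridyl group are absent from the list of bonds that change.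

Two ring bonds break in this step: C5-N6 and N8-N3. Each has one end on a substituted ring atom, the methyl-bearing carbon in C5-N6 and the pyridyl-bearing nitrogen in N8-N3. The pair N3 and N6 leaves as dinitrogen, and N3-N6 rises to a triple bond. What is new in the other product is an open chain of C5, N1 and N8, in which C5-N1 rises to a triple bond, N1 carries a formal positive charge and N8 a formal negative charge.

Gas phase, electronic energies, barriers from the minimum at the reactant end of the path; the geometries come from B3LYP-D3(BJ)/def2-SVP. From M06-2X/def2-TZVP to ωB97M-V/def2-TZVP this step's barrier goes from 43.6 kcal/mol to 44.9 kcal/mol: by +1.3 kcal/mol. In its class, 40 steps computed alike, the same change comes to +1.3 kcal/mol in the median and to between +0.4 kcal/mol and +1.5 kcal/mol in eight of ten: this step lies inside that span. Add the class's median to a barrier at M06-2X/def2-TZVP: in eight of ten or more of these steps the sum lay within 0.9 kcal/mol of the barrier at ωB97M-V/def2-TZVP; on a next step of the class allow for as much. Tried on this step: 44.9 kcal/mol expected, 44.9 kcal/mol found at ωB97M-V/def2-TZVP: off by 0.0 kcal/mol, inside the allowance.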